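Let us begin with what the forecaster had on its desk. It could see the structures and the list of bonds that change. It could see no energy and no distance from the calculation. You get the same view now: `C[C@@H]1CC=C(c2nnn(C)n2)C[N@@H+:4]1[C@:7](Oc1ccccc1)(OC(C)(C)C)[O-:6].c1ccc[c:3]([nH:1]1)=[O:9]>>c1(O[C@@:7](OC(C)(C)C)([OH:6])[N:4]2CC(c3nn(nn3)C)=CC[C@H]2C)ccccc1.[c:3]1([n:1]cccc1)[OH:9]`.

Read the drawing with me. Which atoms carry the charges? In the substrate N4 bears H4 and the positive formal charge, while O6 on C7 bears the negative one. C7 also carries a phenoxy group and a tert-butoxy group. In the pyridone N1 bears H1, and C3 bears O9. Which bonds must change? O6-H1 and H4-O9 form, while N4-H4 and N1-H1 break. So on the right of the arrow the adduct carries the former H1 on O6, the other molecule carries the former H4 on O9, and neither bears a formal charge.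

The change drawn is a proton relay via 2-pyridone which converts a zwitterionic tetrahedral adduct into the neutral form.

What should such a step cost? The forecaster reasoned that the adduct should be poorly stabilised in the gas phase with its charges apart. It expected a large driving force from removing that charge separation. It allowed that the pyridone would pay a penalty in becoming the hydroxy tautomer. The forecaster judged that the heavy atoms should hardly need to move. It concluded that the barrier should be very small.

And the transition state? The forecaster thought the alkoxide oxygen should draw H1 strongly as the strongest base present. It reasoned that moving H1 alone would bring no great gain. It pictured H1 close to the centre between N1 and O6. It expected the two distances to be nearly equal. It guessed O6-H1 slightly the shorter since an oxygen-hydrogen bond should be naturally shorter than a nitrogen-hydrogen bond.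

Now for the calculation.

The origin of both geometries and energies is OrbMol v2 (a neural network potential). Gas-phase electronic energy is meant, measured from the path's first minimum; at the reactant end the molecules form a single complex.

Set the two sides of the step against each other and you have a 0.5 kcal/mol reaction energy between the minima at either end, where the products remain together as one complex. At this level, and between these minima, the step falls short of the large driving force that the forecaster expected. How high is the climb? For this step the computation returns a barrier of 7.3 kcal/mol. The blind forecast of 3.0 kcal/mol for the barrier came out 4.3 kcal/mol too low. The barrier is counted from a single arrangement and conformer of the partners, and a lower one is not ruled out.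

What about the geometry? Take H4. In the reactant you find an N4-H4 distance of 1.04 Å at the path's start. At the transition state the optimised structure shows N4-H4 measuring 1.14 Å at the transition state and H4-O9 at 1.42 Å at the saddle. The product shows H4-O9 of length 0.99 Å at the end of the path.

GFN2-xTB supplied the bond orders, of Wiberg's kind. Around H4 the transition state has a bond order of 0.64 for N4-H4 at the transition state and a bond order of 0.25 for H4-O9. For the carbon-oxygen bonds at O6 and O9 you read a bond order of 1.10 for C7-O6 and a bond order of 1.35 for O9-C3. Around H1 the same structure has a bond order of 0.62 for O6-H1 and a bond order of 0.24 for N1-H1.

Now the lengths around H1. On the oxygen side, the product has an O6-H1 distance of 0.99 Å at the product end. The saddle point shows O6-H1 of length 1.08 Å at the saddle. The forecast of 1.24 Å for O6-H1 turned out 0.16 Å too long.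

Over on the nitrogen side, the reactant has N1-H1 at 1.04 Å at the reactant end. The computed transition state has an N1-H1 distance of 1.47 Å at the transition state. The forecast of 1.27 Å for N1-H1 turned out 0.20 Å too short. The potential mimics ωB97M-V in def2-TZVPD. A shift fitted to DFT on related steps lowered the energy of the saddle point by three tenths of a kcal/mol. Electronic energies hold no zero-point energy, while a hydrogen moves in this step.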